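`C(=O)(C)CCC1=C[C@@H]2OC(=O)[C:5](=[CH2:7])[C@H]2[C@H](C[C@H]1C)OC(CC)=O.[CH2:4][N:8](C)C`

The forecaster thought of the nitrogen beside C4 on seeing `C(=O)(C)CCC1=C[C@@H]2OC(=O)[C:5](=[CH2:7])[C@H]2[C@H](C[C@H]1C)OC(CC)=O.[CH2:4][N:8](C)C>>[C@@H]12[C:5](C(O[C@H]1C=C([C@@H](C[C@@H]2OC(=O)CC)C)CCC(=O)C)=O)[CH2:7][CH2:4][N:8](C)C`. It reasoned that the lone pair on N8 would make C4 a strongly nucleophilic radical. The drawing shows an attack of a carbon radical at the unsubstituted end of an alkene that bears a carbonyl group. The forecaster judged the alkene to be electron-poor through conjugation of C5 with the lactone carbonyl. That pairing should suit the two partners very well, with some charge flowing from the amine side into the unsaturated ester at the saddle point. Attack at the terminal methylene C7 should carry little penalty from the large ring framework. The forecaster expected the new radical at C5 to be tertiary and stabilised by the adjacent carbonyl. It argued that trading a pi bond for a sigma bond would release plenty of energy. The transition state should therefore be early, with C7 and C4 kept long apart.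

For the barrier, the forecaster reasoned that the electronic climb from separated partners would be slight. It argued that the weak contacts between the associated partners would have to be partly reorganised, and it expected that to cost some energy. Stiffening of the soft modes should add a further free-energy cost. It combined these costs into a single free-energy figure.

Now the drawing itself. In the substrate, C7 is the methylene carbon on C5, and C5 belongs to a five-membered lactone ring, next to the ring carbonyl. The dimethylaminomethyl radical brings C4, bonded to N8. As drawn, C7-C4 forms and C7-C5 drops to a single bond, which leaves the radical on C5 in the product.

OrbMol v2 (a neural network potential) supplied structures and energies. Gas-phase free energy (low modes treated after Grimme, 298 K, 1 atm) is meant, measured from the two partners' complex.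

The alkene bond and the bond between N8 and C4 open the comparison, with C7-C5 of length 1.32 Å in the path's first minimum and an N8-C4 distance of 1.37 Å at the reactant end of the path. The new bond comes next, at a C7-C4 distance of 2.53 Å in the transition state. The guess of 2.37 Å for C7-C4 proved 0.16 Å too short. The two other bonds stand beside it, with C7-C5 at 1.34 Å at the saddle and an N8-C4 distance of 1.36 Å at the saddle point. Three lengths describe the other side of the step: a C7-C4 distance of 1.56 Å at the product end, a C7-C5 distance of 1.47 Å at the path's product end and an N8-C4 distance of 1.44 Å in the path's last minimum.

On energy, the step shows a reaction energy that comes to -16.9 kcal/mol between the path's two minima. The climb itself has a barrier that comes to 3.4 kcal/mol. The blind forecast of 5.0 kcal/mol for the barrier proved 1.6 kcal/mol too high. The start is one located arrangement of the partners, in one conformer, which need not be the lowest. The potential stands in for ωB97M-V/def2-TZVPD.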